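On seeing `CC(=O)c1ccc([C:3]([CH2:4][O:5][CH:1]=[CH2:9])=[CH2:7])cc1>>CC(=O)c1ccc([C:3](=[CH2:4])[CH2:7][CH2:9][CH:1]=[O:5])cc1`, the forecaster reasoned that nothing was charged and that no intermediate would intervene. The step drawn here, read from left to right, is a Claisen-type [3,3]-sigmatropic rearrangement of an allyl vinyl or allyl aryl ether, sulfide or amine.

The drawing settles which atoms take part. O5 is bonded to C4 and to the vinyl carbon C1, whose methylene end is C9. C4 and C7 both sit on C3, which also carries a benzene ring with an acetyl group in the para position. The C9-C7 bond forms and the O5-C4 bond breaks. C1-O5 rises to a double bond, C9-C1 drops to a single bond, C4-C3 rises to a double bond, and C3-C7 drops to a single bond.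

The forecaster reasoned that the aryl ring on C3 would stay conjugated along the path, so that it would neither help nor hurt. The forecaster judged that the remote acetyl group would have a mild effect. The forecaster expected a barrier close to that of a plain allyl vinyl ether, and it also guessed a length for each of C9-C7 and O5-C4. Forming a carbonyl should make the step strongly downhill and should pull the geometry toward the reactant side. The forecaster judged that the transition state would still be central. The forecaster pictured O5-C4 stretched past bonding distance and C9-C7 still long.

Turning to the energy, what follows is free energy (harmonic, 1 atm) at ωB97M-V/def2-TZVP on geometries from B3LYP-D3(BJ)/def2-SVP in the gas phase wherever nothing else is named, with each barrier counted from the minimum at the reactant end of the path. The calculation gives a 29.7 kcal/mol barrier in free energy (harmonic, 1 atm) above the minimum at the reactant end of the path at ωB97M-V/def2-TZVP//B3LYP-D3(BJ)/def2-SVP in the gas phase. The blind forecast of 29.5 kcal/mol for the barrier in free energy (harmonic, 1 atm) above the minimum at the reactant end of the path at ωB97M-V/def2-TZVP//B3LYP-D3(BJ)/def2-SVP in the gas phase came out 0.2 kcal/mol too low, which counts as a hit. For the step as a whole it has a reaction energy of -19.2 kcal/mol in free energy (harmonic, 1 atm) between the minima at the two ends of the path at ωB97M-V/def2-TZVP//B3LYP-D3(BJ)/def2-SVP in the gas phase.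

At the saddle point, the six reacting atoms C1, O5, C4, C3, C7 and C9 form a ring in the chair shape, lying roughly as in the chair form of cyclohexane. The optimised structure has C9-C7 at 2.31 Å at the transition state, on the way to C9-C7 at 1.54 Å at the product end of the path. The blind forecast of 2.28 Å for C9-C7 at the transition state came out 0.03 Å too short, which counts as a hit. The oxygen side of the ring runs from O5-C4 at 1.42 Å at the reactant end of the path to O5-C4 at 1.89 Å at the transition state. The forecast of 1.93 Å for O5-C4 came out 0.04 Å too long, which counts as a hit.

Lengths give only part of the account of the bonding, and here bond orders are Wiberg bond orders in the IAO basis and charges are IAO charges, at B3LYP-D3(BJ)/def2-SVP. The saddle point has a C9-C7 bond order of 0.33 at the transition state and an O5-C4 bond order of 0.46. The vinyl part of the ring shows a C1-O5 bond order of 1.37 beside a C9-C1 bond order of 1.52. The allyl part shows a C4-C3 bond order of 1.33 beside a C3-C7 bond order of 1.49. The oxygen atom goes from a charge of -0.33 e on O5 at the reactant end of the path to a charge of -0.42 e on O5 at the transition state. Its carbon partner goes from a charge of -0.04 e on C4 at the reactant end of the path to a charge of -0.12 e on C4 at the transition state. The vinyl terminus goes from a charge of -0.36 e on C9 at the reactant end of the path to a charge of -0.31 e on C9 at the transition state. The alkene terminus goes from a charge of -0.28 e on C7 at the reactant end of the path to a charge of -0.22 e on C7 at the transition state.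

C9-C7 has covered 33% of the way to its product bond order, and O5-C4 has covered 51% of the way to its product bond order. On average the two forming and breaking bonds stand at 42% of their change in bond order. As to where the saddle point lies along the path, the blind forecast that the transition state would be central holds: this is a central transition state.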